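Question: for the ring closure `C=C([N:8]=C)[C:5](CO)=[CH2:1]>>C=C1[N+:8](=C)[CH2:1][C-:5]1CO`, how does the path run from the open chain to the ring, where on it does the transition state lie, and how high is the barrier?

Start with what the drawn structures show. In the reactant `C=[N:8]C(=C)[C:5](=[CH2:1])CO` the nitrogen N8 is an imine nitrogen: it is double-bonded to a terminal methylene group and single-bonded to a carbon that carries a terminal methylene group of its own. That carbon is joined to C5. C5 bears the hydroxymethyl group and is double-bonded to C1, a terminal methylene carbon. In the step C1-N8 forms, and C5-C1 drops to a single bond. The product `C=C1[C-:5](CO)[CH2:1][N+:8]1=C` holds a four-membered ring. As drawn, N8 has a formal positive charge and keeps its double bond to the outer methylene group, while C5 has a formal negative charge and keeps the hydroxymethyl group.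

From these structures alone, a forecaster expected a costly closure. The forecaster reasoned that a small ring with two exocyclic double bonds on neighbouring ring atoms would be expensive to build. It reasoned further that the product separates charge with nothing around it to steady either end, and that the negative carbon should find only weak help from its neighbours. The forecaster concluded that the product would lie high in energy, so that the path should climb almost all the way toward it. The saddle point was therefore expected to lie close to the product end, with the new bond almost made there. Bond making and charge build-up were expected to go hand in hand, without separate phases.

Now the computed path, followed from the reactant end. Two conventions are needed: unless something else is named, an energy here is an electronic energy at B3LYP-D3(BJ)/def2-SVP in the gas phase, and a barrier is counted from the minimum at the reactant end of the path, and by bond order is meant the Wiberg bond order in the IAO basis.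

The thing to watch is the gap between the methylene carbon and the imine nitrogen. In the middle region of the path, at 48% of the stretch of the path in which the bonds change the electronic energy at B3LYP-D3(BJ)/def2-SVP in the gas phase is 54.2 kcal/mol above the minimum at the reactant end of the path, with C1-N8 at 1.95 Å (bond order 0.35). Where along the stretch is the top? In the calculation, the transition state lies at 70% of the stretch of the path in which the bonds change. The height there comes out as a barrier of 59.9 kcal/mol in electronic energy above the minimum at the reactant end of the path at B3LYP-D3(BJ)/def2-SVP in the gas phase. On the same geometries the second method gives a barrier of 64.7 kcal/mol in electronic energy above the minimum at the reactant end of the path at ωB97M-V/def2-TZVP//B3LYP-D3(BJ)/def2-SVP in the gas phase. Regarding this height, the blind forecast of 50.0 kcal/mol for the barrier in electronic energy above the minimum at the reactant end of the path at B3LYP-D3(BJ)/def2-SVP in the gas phase was 9.9 kcal/mol too low.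

Beyond the top, look at the same contact once more, now at the ring end of the stretch: at 99% of the stretch of the path in which the bonds change the electronic energy at B3LYP-D3(BJ)/def2-SVP in the gas phase is 54.8 kcal/mol above the minimum at the reactant end of the path, with C1-N8 at 1.56 Å (bond order 0.89).

As to the place of the saddle point, the blind forecast that the transition state would be late holds: judged by how far the bond changes have come, the transition state is late. The forecast that the path would run in one stage holds: along the path the bonds change in one stage.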